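`CO[C:8]([O:7][C@@H:9](C1CC1)[CH:5]=[CH2:4])=[CH2:2]>>CO[C:8](=[O:7])[CH2:2][CH2:4]/[CH:5]=[CH:9]/C1CC1`

`COC[C@@H:9]([CH:5]=[CH2:4])[O:7][C:8](OC)=[CH2:2]>>COC/[CH:9]=[CH:5]/[CH2:4][CH2:2][C:8](OC)=[O:7]`

As drawn, from left to right, either reaction is a Claisen-type [3,3]-sigmatropic rearrangement of an allyl vinyl or allyl aryl ether, sulfide or amine.

The two structures differ in one group, the one on C9: the cyclopropyl member has a three-membered carbon ring there, and the methoxymethyl member has a methylene bearing a methoxy group. In each reactant, C9 carries O7 and is joined to C5, and C5 is double-bonded to the terminal methylene C4. O7 is also bonded to C8, which bears a methoxy group of its own and a double bond to the terminal methylene C2. The atoms C2, C8, O7, C9, C5 and C4 thus form an unbroken chain. In both reactions C2-C4 forms and O7-C9 breaks. C8-O7 rises to a double bond, C2-C8 drops to a single bond, C9-C5 rises to a double bond, and C5-C4 drops to a single bond. The changed group therefore sits directly on an atom that loses a bond. Both products are methyl esters: C8 is the carbonyl carbon, O7 its carbonyl oxygen, and the methylenes C2 and C4 link it to a trans double bond between C5 and C9. C9 still carries the group that sets the two members apart.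

The energies in both media rest on the geometries optimised in the gas phase; the kind of energy and the level stay the same throughout: electronic energy, at B3LYP-D3(BJ)/def2-SVP; gaps of 1.0 kcal/mol or less are left uncalled; the zero of both barriers is the reactant at its lowest located minimum.

The cyclopropyl member comes to a barrier of 19.6 kcal/mol in the gas phase, the methoxymethyl member to one of 17.5 kcal/mol: the two lie 2.1 kcal/mol apart, and the methoxymethyl member has the lower barrier.

The barriers in a conductor-like polarizable continuum model of acetonitrile are 17.7 kcal/mol for the cyclopropyl member and 17.0 kcal/mol for the methoxymethyl member: 0.7 kcal/mol apart, and so too close to call.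

From the gas phase to the conductor-like model of acetonitrile the cyclopropyl member's barrier moves by -1.9 kcal/mol and the methoxymethyl member's by -0.5 kcal/mol; with its sign, as the methoxymethyl member's barrier less the cyclopropyl member's, the gap reads -2.1 kcal/mol and then -0.7 kcal/mol: a move of 1.4 kcal/mol.

For the 1,479 pairs counted in this class, which 1,517 reactions make up, the same change of medium moves a barrier by 1.3 kcal/mol in the median and a pair's gap by 0.4 kcal/mol, sizes without sign; eight of ten gaps move by 1.0 kcal/mol or less; among the 855 pairs with a called gap in the gas phase the order is the same in the conductor-like model of acetonitrile for 730, the other way round for 1 and too close to call for 124; this pair is among those counted.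

When a further pair of the class is taken up, the gap in the gas phase carries over to the conductor-like model of acetonitrile as it is, within 1.0 kcal/mol in eight cases of ten; a single barrier is another matter: its median move, 1.3 kcal/mol, is at least twice the gap's, 0.4 kcal/mol; none of these numbers says how accurate the continuum model is.

Worked on this pair: a move of 1.4 kcal/mol, beyond the 1.0 kcal/mol that eight of ten keep; and the order that is called in the gas phase cannot be called in the conductor-like model of acetonitrile.

How often such an estimate holds was counted on some computed cases of the class; for further cases it may hold less often.

Each member's transition state is a boat; the chair paths are not compared here.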